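Bonds to account for in `C[c:9]1[n:6][n:2][n:4](-c2ccc(-c3ccccc3F)cc2)[n:5]1>>C[C:9]#[N+:5][N-:4]c1ccc(-c2ccccc2F)cc1.[N:6]#[N:2]`: C9-N6 and N4-N2 have to break, and C9-N5 and N2-N6 have to end up as triple bonds. As drawn, from left to right, this step is a loss of dinitrogen from a 2,5-disubstituted tetrazole to a nitrile imine.

The reactant `C[c:9]1[n:6][n:2][n:4](-c2ccc(-c3ccccc3F)cc2)[n:5]1` has a five-membered ring of one carbon and four nitrogens. Going round it: C9, N6, N2, N4, N5, and back to C9. Note to self: the labels are tags on the atoms and carry no ring numbering. C9 bears a methyl group. N4 bears the aryl group, a benzene ring with a second ring at its para position; that second ring is a phenyl ring with a fluorine ortho to the link between the two rings. N2, N5 and N6 bear no substituent. As drawn, the methyl group stays on C9 and the aryl group stays on N4 from one side of the arrow to the other.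

Two bonds break, C9-N6 and N4-N2, and both are ring bonds. They sit on either side of the pair N2 and N6, and cutting them frees that pair from the ring. It leaves as dinitrogen, `[N:6]#[N:2]`, with N2-N6 as its triple bond. No bond forms between atoms that start apart. The three ring atoms left over make the open chain of `C[C:9]#[N+:5][N-:4]c1ccc(-c2ccccc2F)cc1`, where the new features are the triple bond C9-N5, a plus charge on N5 and a minus charge on N4.

Barriers from the minimum at the reactant end of the path, in electronic energy, in the gas phase, on geometries optimised at B3LYP-D3(BJ)/def2-SVP. Between B3LYP-D3(BJ)/def2-SVP and B3LYP-D3(BJ)/def2-TZVP this step's barrier moves by -3.3 kcal/mol: from 38.9 kcal/mol to 35.6 kcal/mol. In its class, 55 steps computed alike, the same change comes to -3.4 kcal/mol in the median and to between -3.7 kcal/mol and -3.3 kcal/mol in eight of ten: this step lies at the upper edge of that span. The barrier at B3LYP-D3(BJ)/def2-SVP with the class's median added came within 0.3 kcal/mol of the barrier at B3LYP-D3(BJ)/def2-TZVP in eight of ten or more of these steps: allow for as much on a next step of the class. For this step too the sum came within the allowance: 35.5 kcal/mol, 0.1 kcal/mol from its barrier at B3LYP-D3(BJ)/def2-TZVP; without the median added the miss is 3.3 kcal/mol; this step is one of the 55 steps counted.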